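`N#C[c:7]1[n:3][n:9](C2CC2)[c:1](=O)[o:4]1`

On the ring as drawn, a cyano group sits on C7, a cyclopropyl group sits on N9 and a carbonyl oxygen sits on C1. In the same ring, O4 links C1 to C7 and N3 links C7 to N9. The step as drawn is `N#C[c:7]1[n:3][n:9](C2CC2)[c:1](=O)[o:4]1>>N#C[C:7]#[N+:3][N-:9]C1CC1.O=[C:1]=[O:4]`. The step drawn here, read from left to right, is a loss of carbon dioxide from a 1,3,4-oxadiazol-2(3H)-one to a nitrile imine.

Two bonds break, C7-O4 and N9-C1. O4 and C1 leave with the carbonyl oxygen as carbon dioxide. C7, N3 and N9 remain as a chain that keeps the cyano and cyclopropyl groups. That chain has C7-N3 drawn as a triple bond, a formal positive charge on N3 and a formal negative charge on N9.

The forecaster reasoned that N9-C1 would be the sturdier of the two, with the ring nitrogen donating into the carbonyl. C7-O4 was thought to be the easier one to stretch. The forecaster argued that O4 could push electron density toward C1 and that the lone pair on N3 could start building the triple bond to C7. From the structures one would expect C7-O4 to lengthen first, with N9-C1 following. The forecaster thought the cyano group would resist positive character at C7 and would keep the barrier from being low. The forecaster reasoned that carbon dioxide would be so stable that the products should lie not far above the reactant, and that the transition state should sit midway along the path. Both bonds should break in a single stage, concerted but asynchronous.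

The level is B3LYP-D3(BJ)/def2-SVP in the gas phase, the energies are given in electronic energy and a barrier is counted from the minimum at the reactant end of the path, unless something else is named. By bond order is meant the Wiberg bond order in the IAO basis. For C7-O4 and N9-C1, 2% into the stretch of the path in which the bonds change, the electronic energy at B3LYP-D3(BJ)/def2-SVP in the gas phase stands at 8.2 kcal/mol above the minimum at the reactant end of the path; C7-O4 is 1.48 Å long (bond order 0.97), N9-C1 is 1.41 Å long (1.06).

Where does the transition state lie? 58% of the stretch of the path in which the bonds change lies before the transition state. The blind forecast that the transition state would be central does not hold: the two breaking bonds have made 70% of their change in bond order at the transition state, on average: by that measure (under 40% early, over 60% late) it is late; where it lies on the way, in per cent of the stretch, is another measure.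

How high is the climb? The calculation gives a barrier of 64.7 kcal/mol in electronic energy above the minimum at the reactant end of the path at ωB97M-V/def2-TZVP//B3LYP-D3(BJ)/def2-SVP in the gas phase. The path's own figure is a barrier of 55.1 kcal/mol in electronic energy above the minimum at the reactant end of the path at B3LYP-D3(BJ)/def2-SVP in the gas phase. The blind forecast of 33.0 kcal/mol for the barrier in electronic energy above the minimum at the reactant end of the path at B3LYP-D3(BJ)/def2-SVP in the gas phase was 22.1 kcal/mol too low.

And do the two bonds change together or one after the other? C7-O4 reaches half of its change at 35% of the stretch of the path in which the bonds change, and N9-C1 reaches half of its change at 52% of that stretch. The blind forecast that C7-O4 would change before N9-C1 along the path has the numbers leaning in its favour: they put C7-O4 ahead, though not by enough on every measure for a firm call. For the course of the path, the forecast that the path would run in one stage holds: along the path the bonds change in one stage.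

Back at C7-O4 and N9-C1, 99% into the stretch of the path in which the bonds change, the electronic energy at B3LYP-D3(BJ)/def2-SVP in the gas phase stands at 45.1 kcal/mol above the minimum at the reactant end of the path; C7-O4 is 2.68 Å long (bond order 0.02), N9-C1 is 2.23 Å long (0.12). The point at 99% of that stretch is not the path's end: its energy stands 11.4 kcal/mol above the minimum at the product end of the path. The step shows a reaction energy that comes to 33.7 kcal/mol in electronic energy between the minima at the two ends of the path at B3LYP-D3(BJ)/def2-SVP in the gas phase. At this level and by this measure, the products lie further above the reactant than the forecaster expected.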